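Notes to self on the halide swap at bromoacetone. Start from what is drawn. The electrophile is `CC(=O)[CH2:9][Br:1]`: C9 is a methylene carbon that carries Br1 and sits directly next to the carbonyl carbon, which in turn holds a methyl group on its other side. The nucleophile is `[Cl-:5]`, a bare anion with a full negative charge and nothing attached. The products are `CC(=O)[CH2:9][Cl:5]` and `[Br-:1]`. The carbon skeleton and the carbonyl group are drawn the same on both sides, and the negative charge ends up on the departing halide.

Only two bonds are involved. Cl5-C9 forms. C9-Br1 breaks. Both changes happen at the same carbon, C9, and the two hydrogens and the acetyl group stay on it throughout.

Questions to carry along the path. How long are the two halide contacts to C9 at a point near the reactant end, and what does the energy stand at there? Where in the stretch of bond change does the transition state lie? Is there one stage or are there several? How high is the top? And where do the atoms stand close to the product end?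

Bookkeeping for when I reread this: charges are IAO charges and bond orders are Wiberg bond orders in the IAO basis. Also, what follows is electronic energy at B3LYP-D3(BJ)/ma-def2-SVP (with p functions on hydrogen) in a conductor-like polarizable continuum model of acetonitrile wherever nothing else is named, with each barrier counted from the complex of the two partners; the geometries were optimised in that medium too.

Walk from the reactant end, watching both distances from C9 to the halogens and the bond order that goes with each. In the calculation, 23% into the stretch of the path in which the bonds change, the electronic energy at B3LYP-D3(BJ)/ma-def2-SVP (with p functions on hydrogen) in a conductor-like polarizable continuum model of acetonitrile stands at 7.8 kcal/mol above the complex of the two partners; Cl5-C9 is 2.66 Å long (bond order 0.15), C9-Br1 is 2.25 Å long (0.74).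

Next thing to look for is the top of the profile and its place on the path. On the location, the transition state lies at 51% of the stretch of the path in which the bonds change. As a label for that position, judged by how far the bond changes have come, the transition state is central. On the number of stages, the path has a single stage.

How do the two bonds pace themselves? Each has its own marker of progress. For the new bond, Cl5-C9 reaches half of its change at 57% of the stretch of the path in which the bonds change. For the old bond, C9-Br1 reaches half of its change at 47% of that stretch.

Now the height itself. The path's own top corresponds to a barrier of 12.3 kcal/mol in electronic energy above the complex of the two partners at B3LYP-D3(BJ)/ma-def2-SVP (with p functions on hydrogen) in a conductor-like polarizable continuum model of acetonitrile. A single-point check on the same geometries yields a barrier of 15.5 kcal/mol in electronic energy above the complex of the two partners at ωB97M-V/def2-TZVP//B3LYP-D3(BJ)/ma-def2-SVP (with p functions on hydrogen) in a conductor-like polarizable continuum model of acetonitrile.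

Final stop is the product end. Look again at the same two distances from C9, and at what remains of the bond order to Br1. The computed path shows that 97% into the stretch of the path in which the bonds change, the electronic energy at B3LYP-D3(BJ)/ma-def2-SVP (with p functions on hydrogen) in a conductor-like polarizable continuum model of acetonitrile stands at 2.7 kcal/mol above the complex of the two partners; Cl5-C9 is 1.89 Å long (bond order 0.88), C9-Br1 is 2.95 Å long (0.06).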